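What is the barrier of the step `C1CC1[N+:3](=[CH2:4])[O-:6].C[C:1]#[C:2]C>>C[C:1]1=[C:2](C)[O:6][N:3](C2CC2)[CH2:4]1`, and what does that figure depend on? In `[CH2:4]=[N+:3]([O-:6])C1CC1`, N3 carries a cyclopropyl group and the positive charge, O6 on N3 carries the negative charge, and C4 is a bare methylene end. In `C[C:1]#[C:2]C`, C1 and C2 are joined by a triple bond and each carries one methyl group. Two bonds form, C4-C1 and O6-C2, and C4-N3 drops to a single bond. The product `CC1=C(C)ON(C2CC2)C1` is a ring of five atoms. The step drawn here, read from left to right, is a 1,3-dipolar cycloaddition of a nitrone to an alkyne.

From these structures the forecaster reasoned that the methyl groups on C1 and C2 would raise the barrier. It reasoned that they would lift the frontier orbital energies of the alkyne in a way ill suited to the nitrone. The forecaster thought the cyclopropyl group too remote from the forming bonds to have much effect. The forecaster argued that trading a pi bond of the alkyne and the pi bond of the nitrone for two new sigma bonds should make the step exothermic. It expected the weak nitrogen-oxygen single bond and the ring to temper that gain.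

The first number needs a convention. Unless something else is named, barriers are counted from the separated molecules and given in electronic energy, in the gas phase, at ωB97M-V/def2-TZVP//B3LYP-D3(BJ)/def2-SVP. For the climb to the saddle point, the calculation gives a barrier of 16.4 kcal/mol above the separated molecules, in electronic energy at ωB97M-V/def2-TZVP//B3LYP-D3(BJ)/def2-SVP in the gas phase. The blind forecast of 16.0 kcal/mol for the barrier in electronic energy above the separated molecules at ωB97M-V/def2-TZVP//B3LYP-D3(BJ)/def2-SVP in the gas phase proved 0.4 kcal/mol too low, which counts as a hit.

The minimum at the reactant end of the path, the complex, is a second zero, and from it the calculation reaches a barrier of 21.1 kcal/mol above the complex of the two partners, in electronic energy at ωB97M-V/def2-TZVP//B3LYP-D3(BJ)/def2-SVP in the gas phase. Counted from the complex of the two partners the barrier in electronic energy at B3LYP-D3(BJ)/def2-SVP in the gas phase is 6.6 kcal/mol higher than counted from the separated molecules. Keep basis-set superposition in mind: with a double-zeta basis, partners that sit close use each other's basis functions, so the complex and the saddle point both come out a few kcal/mol too low relative to the separated molecules.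

Next the level of theory changes on unchanged structures. Level after level on the same structures (the saddle point and the minima on both sides, from B3LYP-D3(BJ)/def2-SVP), the barrier in electronic energy above the separated molecules in the gas phase reads 11.7 kcal/mol at B3LYP-D3(BJ)/def2-SVP, 10.9 kcal/mol at B3LYP-D3(BJ)/6-31G(d), 10.6 kcal/mol at PBE0-D3(BJ)/def2-SVP, 14.3 kcal/mol at ωB97X-D/def2-SVP and 16.4 kcal/mol at ωB97M-V/def2-TZVP. Against the level of the geometries, the basis set alone comes first: going from B3LYP-D3(BJ)/def2-SVP to B3LYP-D3(BJ)/6-31G(d)//B3LYP-D3(BJ)/def2-SVP, in electronic energy in the gas phase, moves the barrier, counted from the separated molecules, by 0.8 kcal/mol: the two values count as about the same. With another functional on the same basis set, going from B3LYP-D3(BJ)/def2-SVP to PBE0-D3(BJ)/def2-SVP//B3LYP-D3(BJ)/def2-SVP, in electronic energy in the gas phase, lowers the barrier, counted from the separated molecules, by 1.1 kcal/mol, and going from B3LYP-D3(BJ)/def2-SVP to ωB97X-D/def2-SVP//B3LYP-D3(BJ)/def2-SVP, in electronic energy in the gas phase, raises the barrier, counted from the separated molecules, by 2.6 kcal/mol.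

The medium comes last: going from the gas phase to a conductor-like polarizable continuum model of toluene at B3LYP-D3(BJ)/def2-SVP, in electronic energy, raises the barrier, counted from the separated molecules, by 1.7 kcal/mol, and going from the gas phase to the SMD (solvation model based on density) continuum model of toluene at B3LYP-D3(BJ)/def2-SVP, in electronic energy, raises the barrier, counted from the separated molecules, by 2.2 kcal/mol. A second solvent completes the set: going from the gas phase to a conductor-like polarizable continuum model of acetonitrile at B3LYP-D3(BJ)/def2-SVP, in electronic energy, raises the barrier, counted from the separated molecules, by 3.1 kcal/mol, and going from the gas phase to the SMD (solvation model based on density) continuum model of acetonitrile at B3LYP-D3(BJ)/def2-SVP, in electronic energy, raises the barrier, counted from the separated molecules, by 3.0 kcal/mol.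

The path ends in the product. The step has a reaction energy that comes to -42.0 kcal/mol between the minima at the two ends of the path, in electronic energy at ωB97M-V/def2-TZVP//B3LYP-D3(BJ)/def2-SVP in the gas phase. The geometry's own level has a reaction energy that comes to -38.7 kcal/mol between the minima at the two ends of the path, in electronic energy at B3LYP-D3(BJ)/def2-SVP in the gas phase. The two sides show a reaction energy that comes to -49.9 kcal/mol between the separate, relaxed molecules of the two sides, in electronic energy at ωB97M-V/def2-TZVP//B3LYP-D3(BJ)/def2-SVP in the gas phase. The blind forecast of -41.0 kcal/mol for the reaction energy in electronic energy between the separate, relaxed molecules of the two sides at ωB97M-V/def2-TZVP//B3LYP-D3(BJ)/def2-SVP in the gas phase proved 8.9 kcal/mol too high.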